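Which groups sit on the reacting atoms of `O=[C:4](O)[CH:8](O)[C:6]#[CH:7]>>O=[C:4](O)[CH:7]=[C:6]=[CH:8]O`? C8 carries a hydroxyl group and one hydrogen, and it is joined to two carbons: C4, the carbon of a carboxyl group, and C6, the inner carbon of a terminal alkyne. C7, the outer alkyne carbon, carries one hydrogen and has C6 as its only carbon neighbour. The carbon chain runs C4, C8, C6, C7, and the carboxyl group stands at one end of it.

What is called its class here: steps of two public data sets, computed anew, whose bonds form, break and change in order between the same elements and in the same pattern as this one's.

Which bonds change, and between which atoms? The carboxyl group leaves C8 and ends up on C7, at the far end of the alkyne. C8-C4 breaks. C4-C7 forms. In the same step, C8-C6 rises to a double bond, and C6-C7 drops from a triple bond to a double bond.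

What stays where it was? The carboxyl group keeps both of its oxygens on C4, and none of its own bonds appears among those that change. The hydroxyl group remains on C8, and each of C7 and C8 keeps its hydrogen. C6 bears no group of its own on either side of the arrow.

What is new in the product `O=[C:4](O)[CH:7]=[C:6]=[CH:8]O`? It is an allene: C6 now holds two double bonds, C7 bears the carboxyl group, and C8 bears the hydroxyl group directly on a doubly bonded carbon.

What shape do the reacting atoms take on the way? At the saddle point they form a ring of four atoms.

Geometries from B3LYP-D3(BJ)/def2-SVP; on them electronic energies in the gas phase, barriers from the minimum at the reactant end of the path.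

The barrier of this step: 77.4 kcal/mol at M06-2X/def2-TZVP; 78.6 kcal/mol at ωB97M-V/def2-TZVP; the move, +1.2 kcal/mol.

In its class, 32 steps computed alike, the same change comes to +1.2 kcal/mol in the median and to between -1.4 kcal/mol and +1.7 kcal/mol in eight of ten: this step lies inside that span.

Add the class's median to a barrier at M06-2X/def2-TZVP: in eight of ten or more of these steps the sum lay within 2.6 kcal/mol of the barrier at ωB97M-V/def2-TZVP; on a next step of the class allow for as much.

For this step the sum is 78.6 kcal/mol and the barrier at ωB97M-V/def2-TZVP 78.6 kcal/mol: 0.0 kcal/mol apart, within the allowance; with nothing added the two barriers lie 1.2 kcal/mol apart; this step is itself among the 32 steps counted.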